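For the step `COC[C:1](=[O:8])[C:4]1=[C:9]([CH3:2])CCC1>>COC/[C:1]([OH:8])=[C:4]1\CCC[C:9]1=[CH2:2]`, how high is the barrier, how long are H2-C2 and H2-O8 at the transition state, and what does that transition state look like?

The forecaster pictured H2 migrating from the methyl carbon C2 to the carbonyl oxygen O8 inside one molecule, with no outside acid or base to help. The drawing supports a reading of the atoms in sequence: C2 is the methyl carbon on C9, C9 is double-bonded to C4 in a five-membered ring, and C4 carries the carbonyl carbon C1, which also bears the methoxymethyl group. On the right of the arrow, the former H2 sits on O8. The H2-O8 bond forms and the H2-C2 bond breaks. C2-C9 rises to a double bond, and so does C4-C1, while C9-C4 drops to a single bond and C1-O8 drops to a single bond. The step drawn here, read from left to right, is a [1,5] sigmatropic shift of hydrogen from a methyl group, cis to the carbonyl group, to the oxygen of an enone or enal, giving a dienol.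

The forecaster reasoned that the product would trade the strong carbon-oxygen double bond for a weaker carbon-carbon double bond and would also lose the conjugation of the enone. It concluded that the step should be clearly uphill. The forecaster argued that the barrier would stand clear above that climb because breaking a methyl carbon-hydrogen bond would be the hard part, mistaking that bond for an unactivated one when it is in fact allylic. The forecaster judged that the transition state should be late because the step should be endothermic. In that structure H2-C2 should be stretched beyond its normal length, and H2-O8 should be close to a bond yet still longer than in the enol. The forecaster pictured the hydrogen roughly midway between C2 and O8 but biased toward oxygen.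

Now to the calculation. The level is ωB97M-V/def2-TZVP//B3LYP-D3(BJ)/def2-SVP in the gas phase, the energies are given in electronic energy and a barrier is counted from the reactant at its lowest located minimum, unless something else is named. The step carries an 11.7 kcal/mol reaction energy between the reactant and the product, each at its lowest located minimum, in electronic energy at ωB97M-V/def2-TZVP//B3LYP-D3(BJ)/def2-SVP in the gas phase. The saddle point between the two ends has a single imaginary frequency of 1758i cm-1, and the path runs in one stage.

How far does a continuum medium move the height of the step? The barrier, counted from the reactant at its lowest located minimum, moves by 0.3 kcal/mol on the way from the gas phase into the SMD (solvation model based on density) continuum model of toluene, at B3LYP-D3(BJ)/def2-SVP, in electronic energy: the two values count as about the same. For the second solvent, the barrier, counted from the reactant at its lowest located minimum, moves by 0.6 kcal/mol on the way from the gas phase into the SMD (solvation model based on density) continuum model of acetonitrile, at B3LYP-D3(BJ)/def2-SVP, in electronic energy: the two values count as about the same.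

How high is the barrier across the methods? Keeping the structures of the saddle point and of the minima on both sides as B3LYP-D3(BJ)/def2-SVP gave them, the barrier in electronic energy above the reactant at its lowest located minimum in the gas phase is 29.3 kcal/mol at B3LYP-D3(BJ)/def2-SVP, 33.6 kcal/mol at B3LYP/6-31G(d), 27.6 kcal/mol at PBE0-D3(BJ)/def2-SVP, 31.3 kcal/mol at ωB97X-D/def2-SVP and 32.0 kcal/mol at ωB97M-V/def2-TZVP. The blind forecast of 38.0 kcal/mol for the barrier in electronic energy above the reactant at its lowest located minimum at ωB97M-V/def2-TZVP//B3LYP-D3(BJ)/def2-SVP in the gas phase lies 6.0 kcal/mol over the calculated value.

Next comes the bond that breaks. The reactant end of the path has an H2-C2 distance of 1.10 Å at the reactant end of the path, and the transition state has an H2-C2 distance of 1.41 Å at the transition state. The forecast of 1.40 Å for H2-C2 is 0.01 Å shorter than the calculated value and counts as a hit.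

The bond that forms is the next question. The product end of the path has an H2-O8 distance of 0.97 Å at the product end of the path, and the transition state has an H2-O8 distance of 1.24 Å at the transition state. The forecast of 1.25 Å for H2-O8 is 0.01 Å longer than the calculated value and counts as a hit.

What remains is the electronic character of that structure. The charges are IAO charges and the bond orders are of Wiberg's kind, in the IAO basis, at B3LYP-D3(BJ)/def2-SVP. The transferring hydrogen is held by a bond order of 0.43 for H2-O8 at the transition state and a bond order of 0.42 for H2-C2. The frame of the molecule carries a bond order of 1.38 for C2-C9 and a bond order of 1.36 for C4-C1. Beside them stand a bond order of 1.35 for C9-C4 and a bond order of 1.39 for C1-O8. The migrating hydrogen has 0.14 e on H2 at the reactant end of the path and 0.27 e on H2 at the transition state. The carbon it leaves has -0.40 e on C2 at the reactant end of the path and -0.47 e on C2 at the transition state. The oxygen it reaches has -0.42 e on O8 at the reactant end of the path and -0.44 e on O8 at the transition state.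

How far have the two reacting bonds come? H2-O8 stands at 52% of its change in bond order, and H2-C2 stands at 56% of its change in bond order. Taking the pair, the two forming and breaking bonds have made 54% of their change in bond order on average, and H2-C2 and H2-O8 are about equally far along at the transition state. As for the look of the transition state, the blind forecast that the transition state would be late does not hold: the transition state is central.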